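`C[C:6]1=[N+:7]([O-:1])CCC1.CS[C:3]#[C:4]C>>CS[C:3]1=[C:4](C)[C@:6]2(C)CCC[N:7]2[O:1]1`

`C[C:6]1=[N+:7]([O-:1])CCC1.CC[C:3]#[C:4]C>>CC[C:3]1=[C:4](C)[C@@:6]2(C)CCC[N:7]2[O:1]1`

As drawn, from left to right, either reaction is a 1,3-dipolar cycloaddition of a nitrone to an alkyne.

The nitrone is the same in the methylthio member and the ethyl member: a ring of five atoms in which C6 and N7 are joined by a double bond and three methylene groups link N7 back to C6. C6 bears a methyl group, and O1 sits on N7. N7 carries a formal positive charge, O1 a formal negative charge. The partner in each member is an alkyne with a triple bond between C3 and C4 and a methyl group on C4. Two bonds form, C6-C4 and O1-C3, and no bond breaks. C6-N7 drops to a single bond, and C4-C3 becomes a double bond. The one group that is changed stands on C3: a methylthio group, joined through sulfur, in the methylthio member, and an ethyl group in the ethyl member. C3 gains a bond in the reaction, and the changed group therefore sits directly on a reacting atom. Each product is a neutral bicyclic compound. O1, C3, C4, C6 and N7 make up a new ring of five atoms, which shares C6-N7 with the ring of the nitrone.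

Two barriers that lie 1.0 kcal/mol or less apart count as too close to call; the barriers are given in electronic energy, in the gas phase; both levels use one set of geometries, optimised at B3LYP-D3(BJ)/def2-SVP; both members' barriers are counted from the separated molecules.

The barriers at B3LYP/def2-SVP are 19.5 kcal/mol for the methylthio member and 21.6 kcal/mol for the ethyl member; the gap is 2.1 kcal/mol, and the lower barrier is the methylthio member's.

At B3LYP-D3(BJ)/def2-SVP one finds a barrier of 9.4 kcal/mol for the methylthio member and of 11.8 kcal/mol for the ethyl member: the two lie 2.4 kcal/mol apart, and the methylthio member has the lower barrier.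

Going from B3LYP/def2-SVP to B3LYP-D3(BJ)/def2-SVP, the barrier of the methylthio member moves by -10.1 kcal/mol, that of the ethyl member by -9.8 kcal/mol; the gap between the two, counted as the ethyl member's barrier less the methylthio member's, changes from +2.1 kcal/mol to +2.4 kcal/mol, by 0.3 kcal/mol.

With 266 pairs of 274 reactions of this class counted, a barrier's move has a median size of 7.4 kcal/mol, a gap's move one of 0.6 kcal/mol, and eight of ten gaps move by no more than 1.1 kcal/mol; 181 of the pairs have a gap that is called at B3LYP/def2-SVP: at B3LYP-D3(BJ)/def2-SVP the order is kept in 157 of these, turned round in 2 and too close to call in 22; this pair is one of those counted.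

When a further pair of the class is taken up, the gap at B3LYP/def2-SVP carries over to B3LYP-D3(BJ)/def2-SVP as it is, within 1.1 kcal/mol in eight cases of ten; the barriers themselves move at least twice as far: 7.4 kcal/mol in the median against 0.6 kcal/mol; these numbers leave aside how near either level comes to the truth.

Worked on this pair: a move of 0.3 kcal/mol, within the allowance of 1.1 kcal/mol; the pair's order holds: the methylthio member has the lower barrier at B3LYP/def2-SVP and at B3LYP-D3(BJ)/def2-SVP.

How often such an estimate holds was counted on some computed cases of the class; for further cases it may hold less often.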